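`CN(C)C(=O)[CH:8]=[N+:6]=[N-:4].c1coc([C:3]#[CH:5])n1>>CN(C)C(=O)[C@@H:8]1[N:6]=[N:4][C:3](c2ncco2)=[CH:5]1`

`COC(=O)[CH:8]=[N+:6]=[N-:4].c1coc([C:3]#[CH:5])n1>>COC(=O)[C@H:8]1[N:6]=[N:4][C:3](c2ncco2)=[CH:5]1`

Taken from left to right as drawn, the one reaction is a 1,3-dipolar cycloaddition of a diazo compound to an alkyne and so is the other.

The dimethylcarbamoyl member and the methoxycarbonyl member share one alkyne: an oxazole ring that carries, on its carbon flanked by oxygen and nitrogen, the triple bond C3-C5, with C3 attached to the ring and C5 bearing hydrogen. They also share a diazo unit, in which C8 carries one hydrogen and is bonded to N6, and N6 to the terminal N4, with a positive formal charge on N6 and a negative one on N4. The left-hand side of each reaction holds two separate molecules, this alkyne and a diazo compound. The right-hand side holds one molecule, built on a ring of five atoms: C8, N6, N4, C3 and C5, with the oxazole ring on C3. Two bonds are new on the right-hand side, C8-C5 and N4-C3. C8-N6 drops to a single bond, C5-C3 drops to a double bond, and the formal charges on N6 and N4 are gone. The one group that is changed is the carbonyl-bearing group on C8. In the dimethylcarbamoyl member the carbonyl carbon is bonded to a nitrogen with two methyl groups, and in the methoxycarbonyl member to an oxygen with one methyl group. On both sides of each reaction this group sits directly on C8, an atom whose bonds change, and the carbonyl carbon separates that nitrogen or oxygen from C8.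

Both reaction energies are defined alike: the difference between the separate, relaxed molecules of the two sides, with the left-hand side subtracted; only the level changes; the reaction energies stay electronic and in the gas phase; structures are not part of the comparison: reactants and products are those optimised at B3LYP-D3(BJ)/def2-SVP for both levels; lower means further towards the negative; at 1.0 kcal/mol or less apart, two reaction energies are too close to call.

At B3LYP/def2-SVP, -45.2 kcal/mol is computed as the reaction energy of the dimethylcarbamoyl member, -41.7 kcal/mol as that of the methoxycarbonyl member: a difference of 3.5 kcal/mol, and the dimethylcarbamoyl member lies lower.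

The dimethylcarbamoyl member has a reaction energy of -51.3 kcal/mol at B3LYP-D3(BJ)/def2-SVP, the methoxycarbonyl member one of -47.4 kcal/mol; the dimethylcarbamoyl member's reaction energy is the lower of the two, by 3.9 kcal/mol.

Subtracting the dimethylcarbamoyl member's reaction energy from the methoxycarbonyl member's gives the energy of a formal exchange: the methoxycarbonyl member's reaction forwards, the dimethylcarbamoyl member's backwards.

On going from B3LYP/def2-SVP to B3LYP-D3(BJ)/def2-SVP the reaction energy of the dimethylcarbamoyl member shifts by -6.1 kcal/mol, the one of the methoxycarbonyl member by -5.7 kcal/mol: the difference goes from +3.5 kcal/mol to +3.9 kcal/mol, a change of 0.4 kcal/mol.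

For this class the count runs over 329 pairs, which draw on 315 reactions: a reaction energy shifts by 6.8 kcal/mol in the median, a difference by 0.7 kcal/mol (sizes only); eight in ten differences change by 1.7 kcal/mol at most; of 241 pairs with a lower member at B3LYP/def2-SVP, that member is still the lower at B3LYP-D3(BJ)/def2-SVP in 218, the other one in 5, and the call is too close in 18; this pair is part of that count.

In the case of one more pair from this class, take the difference as it stands at B3LYP/def2-SVP and use that value at B3LYP-D3(BJ)/def2-SVP: eight pairs out of ten stay within 1.7 kcal/mol; of the 241 ranked pairs the ranking survives in 218; for a single reaction energy the median shift is 6.8 kcal/mol, two times the difference's 0.7 kcal/mol or more; the counts compare one setting with the other and give no verdict on either level.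

The rule, applied to this pair, misses by 0.4 kcal/mol, within the 1.7 kcal/mol allowed; and the dimethylcarbamoyl member keeps the lower reaction energy from B3LYP/def2-SVP to B3LYP-D3(BJ)/def2-SVP.

How often such an estimate holds was counted on some computed cases of the class; for further cases it may hold less often.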